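The bonds to be made and broken are read from the drawn reaction: `COC(=O)c1ccc(/[N:9]=[CH:1]/[C:8](C(F)(F)F)=[N+:2]=[N-:7])cc1>>COC(=O)c1ccc(-[n:9]2[cH:1][c:8](C(F)(F)F)[n:2][n:7]2)cc1`. As drawn, from left to right, this step is a ring closure of an alpha-diazoimine to a 1,2,3-triazole. N9-N7 is the one bond that forms. Among the drawn sigma connections, none has to be broken. The reactant is an open chain of five reacting atoms, N9, C1, C8, N2 and N7, with a terminal nitrogen at one end and the imine nitrogen at the other. N9 bears a benzene ring, which carries a methyl ester group at the para position, and N9 is doubly bonded to C1. C1 bears one hydrogen and is joined by a single bond to C8. C8 bears the trifluoromethyl group and the diazo unit, in which N2 is the central nitrogen with a formal positive charge and N7 the terminal nitrogen with a formal negative charge. The new N9-N7 bond closes a five-membered ring of three nitrogens and two carbons, the triazole of the product. N9-C1 and C8-N2 each drop to a single bond, and C1-C8 gains double-bond character. N2 and N7 stand in the ring as formally neutral atoms with two ring neighbours each, while N9 now bears the aryl group, C1 a hydrogen and C8 the trifluoromethyl group. The two barriers are taken from the minimum at the reactant end of the path; one level serves throughout, B3LYP-D3(BJ)/def2-SVP in the gas phase, for geometries and harmonic frequencies too; in this class one molecule passes through the saddle point. At absolute zero the vibrations still hold energy, the zero-point energy; its change up to the saddle point corrects the electronic barrier. A barrier of 5.8 kcal/mol with zero-point energy stands beside this step's electronic barrier of 6.0 kcal/mol: the correction is -0.2 kcal/mol. Over 39 counted steps of the class: a median correction of -0.2 kcal/mol, -0.3 kcal/mol to -0.1 kcal/mol for four in five; this step's correction lies inside that range. The electronic barrier of a further step, lowered by 0.2 kcal/mol, estimates the barrier with zero-point energy; the margin, 0.1 kcal/mol, was enough for at least four in five counted steps. Here: 5.8 kcal/mol with the median correction, 5.8 kcal/mol by the calculation: 0.0 kcal/mol apart, inside the margin.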